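Start with the nitrone, `COC(=O)C[N+:2](=[CH2:5])[O-:7]`. Its nitrogen N2 carries three groups: the methylene end C5, joined by a double bond; the oxygen O7, which bears the negative formal charge, while N2 bears the positive one; and a methylene group that links N2 to the methyl ester. The alkene, `CS(=O)(=O)[C:8](C)=[CH2:1]`, has two different ends. C8 bears a methyl group and the methylsulfonyl group, and C1 is a plain methylene end.

The step joins the two: `COC(=O)C[N+:2](=[CH2:5])[O-:7].CS(=O)(=O)[C:8](C)=[CH2:1]>>COC(=O)C[N:2]1[CH2:5][C@:8](C)(S(C)(=O)=O)[CH2:1][O:7]1`.

The step drawn here, read from left to right, is a 1,3-dipolar cycloaddition of a nitrone to an alkene.

Reading the two sides against each other, two bonds form, C5-C8 and O7-C1. C5 ends up bonded to C8, the carbon with the methyl and methylsulfonyl groups, and O7 ends up bonded to C1, the methylene end. C5-N2 drops to a single bond, and C8-C1 drops to a single bond. The formal charges on N2 and O7 are gone in the product. The product carries a five-membered ring in which nitrogen and oxygen are neighbours. C8 keeps its methyl and methylsulfonyl groups and N2 keeps the ester arm, and these stay outside the ring. The transition state calculated here is the endo one, and its reacting atoms form a ring of five atoms.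

The drawing leaves the energies open. For all that comes, energies are given in electronic energy at B3LYP-D3(BJ)/def2-SVP in the gas phase and a barrier is counted from the complex of the two partners, unless something else is named. Likewise, bond orders are Wiberg bond orders in the IAO basis.

The path runs in one stage. Look at the pairs C5 with C8 and O7 with C1: 24% into the stretch of the path in which the bonds change, the electronic energy at B3LYP-D3(BJ)/def2-SVP in the gas phase stands at 5.2 kcal/mol above the complex of the two partners; C5-C8 is 2.54 Å long (bond order 0.12), O7-C1 is 2.24 Å long (0.19).

Where does the transition state lie on this path? The transition state is reached at 52% of the stretch of the path in which the bonds change.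

How high does it stand? The calculation puts the climb at a 9.1 kcal/mol barrier in electronic energy above the complex of the two partners at B3LYP-D3(BJ)/def2-SVP in the gas phase. Beside it stands an 11.5 kcal/mol barrier in electronic energy above the complex of the two partners at ωB97M-V/def2-TZVP//B3LYP-D3(BJ)/def2-SVP in the gas phase.

How far have the two forming bonds come at that point, measured in bond order? The two forming bonds have made 40% of their change in bond order at the transition state, on average: by that measure (under 40% early, over 60% late) it is central; where it lies on the way, in per cent of the stretch, is another measure.

Then look at C5-C8 and O7-C1 once more: 74% into the stretch of the path in which the bonds change, the electronic energy at B3LYP-D3(BJ)/def2-SVP in the gas phase stands at 3.1 kcal/mol above the complex of the two partners; C5-C8 is 1.99 Å long (bond order 0.64), O7-C1 is 1.73 Å long (0.72).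

The point at 74% of that stretch is not the path's end: its energy stands 25.9 kcal/mol above the minimum at the product end of the path. The whole step comes out with a reaction energy of -22.8 kcal/mol in electronic energy between the minima at the two ends of the path at B3LYP-D3(BJ)/def2-SVP in the gas phase.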